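`FC(F)[C:8]1=[CH:5][CH:1]=[CH:9][CH2:4][S:2]1`

Sulfur S2 sits in a six-membered ring between two carbon neighbours. One neighbour, C8, is a ring carbon that carries the difluoromethyl group and has a double bond to C5. The other neighbour, C4, is a methylene carbon joined to C9. The second ring double bond runs between C9 and C1, and a single bond links C1 to C5. The fluorine atoms stand on the carbon attached to C8, outside the ring. The step as drawn is `FC(F)[C:8]1=[CH:5][CH:1]=[CH:9][CH2:4][S:2]1>>FC(F)[C:8](/[CH:5]=[CH:1]\[CH:9]=[CH2:4])=[S:2]`. As drawn, from left to right, this step is a six-electron ring opening of a 2H-thiopyran, in which the bond from sulfur to the saturated ring carbon breaks, to an open-chain thiocarbonyl compound with a cis middle double bond.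

The drawing fixes the bond changes. S2-C4 breaks. S2-C8 rises to a double bond, C4-C9 rises to a double bond and C1-C5 rises to a double bond, while C9-C1 drops to a single bond and C5-C8 drops to a single bond. The difluoromethyl group stays on C8, which becomes the thiocarbonyl carbon.

The saddle point and the minima on both sides were optimised at B3LYP-D3(BJ)/def2-SVP, and each other level is a single point on those geometries. How high is the barrier of this step at each level? What is the reaction energy at each? By how much do the barriers differ from level to level?

What follows is electronic energy at B3LYP-D3(BJ)/def2-SVP in the gas phase, with each barrier counted from the reactant at its lowest located minimum, wherever nothing else is named. The level of the geometry itself yields a barrier of 25.5 kcal/mol at B3LYP-D3(BJ)/def2-SVP in the gas phase, in electronic energy, above the reactant at its lowest located minimum. The first of the single-point levels returns a barrier of 30.9 kcal/mol at M06-2X/6-311+G(d,p)//B3LYP-D3(BJ)/def2-SVP in the gas phase, in electronic energy, above the reactant at its lowest located minimum. The second returns a barrier of 33.1 kcal/mol at ωB97M-V/def2-TZVP//B3LYP-D3(BJ)/def2-SVP in the gas phase, in electronic energy, above the reactant at its lowest located minimum.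

Now the open-chain thiocarbonyl compound against the ring. The level of the geometry gives a reaction energy of 14.6 kcal/mol at B3LYP-D3(BJ)/def2-SVP in the gas phase, in electronic energy, between the reactant and the product, each at its lowest located minimum. The first single-point level returns a reaction energy of 18.8 kcal/mol at M06-2X/6-311+G(d,p)//B3LYP-D3(BJ)/def2-SVP in the gas phase, in electronic energy, between the reactant and the product, each at its lowest located minimum. The second returns a reaction energy of 20.7 kcal/mol at ωB97M-V/def2-TZVP//B3LYP-D3(BJ)/def2-SVP in the gas phase, in electronic energy, between the reactant and the product, each at its lowest located minimum.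

The differences in the barrier can now be stated, each against the level of the geometry and in the same order. For the first single-point level, from B3LYP-D3(BJ)/def2-SVP to M06-2X/6-311+G(d,p)//B3LYP-D3(BJ)/def2-SVP the barrier, counted from the reactant at its lowest located minimum, rises by 5.4 kcal/mol; both barriers are in electronic energy in the gas phase. For the second, from B3LYP-D3(BJ)/def2-SVP to ωB97M-V/def2-TZVP//B3LYP-D3(BJ)/def2-SVP the barrier, counted from the reactant at its lowest located minimum, rises by 7.6 kcal/mol; both barriers are in electronic energy in the gas phase.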